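`COC(=O)[C:1]#[N+:9][N-:2]C.N#C[C:6]#[C:7]C#N`

Two bonds have to be made here, C1-C6 and N2-C7, and none has to be broken outright. The first reactant is `COC(=O)[C:1]#[N+:9][N-:2]C`. In it C1 carries the methyl ester group and is drawn with a triple bond to the positively charged N9, and N9 is joined to N2, which bears the formal negative charge and a methyl group. The second reactant is `N#C[C:6]#[C:7]C#N`, an alkyne whose two carbons C6 and C7 each carry a cyano group. The product is `COC(=O)[c:1]1[n:9][n:2](C)[c:7](C#N)[c:6]1C#N`. Its ring has five members: C1, N9, N2, C7 and C6. Within the ring, C1-N9 and C6-C7 are drawn with bond orders below those they have in the reactants, and the ester, the methyl group and both cyano groups stay where they were.

The alkyne is the same at both ends, so there is no question of which way round it adds. What remains open is the course of the ring closure. How high is the climb? Where on the way does the transition state lie? And where do the two new bonds stand when the energy tops out?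

Two conventions are needed to read what comes next. For the energies, the level is B3LYP-D3(BJ)/def2-SVP in the gas phase and the energies are given in electronic energy, unless something else is named; a barrier is counted from the complex of the two partners. For the bonds, by bond order is meant the Wiberg bond order in the IAO basis.

Start at the reactant end and look at the two gaps across which the partners face each other, C1 to C6 and N2 to C7. In the calculation, at 3% of the stretch of the path in which the bonds change the electronic energy at B3LYP-D3(BJ)/def2-SVP in the gas phase is 3.8 kcal/mol above the complex of the two partners, with C1-C6 at 2.58 Å (bond order 0.09), N2-C7 at 2.57 Å (0.08).

The next thing to look for is the top of the profile. The computed path has a barrier in electronic energy above the complex of the two partners at B3LYP-D3(BJ)/def2-SVP in the gas phase that comes to 5.6 kcal/mol. A single-point energy on the same geometries puts beside it a barrier in electronic energy above the complex of the two partners at ωB97M-V/def2-TZVP//B3LYP-D3(BJ)/def2-SVP in the gas phase that comes to 6.3 kcal/mol. As for its place, the transition state lies at 23% of the stretch of the path in which the bonds change, and judged by how far the bond changes have come, the transition state is early. Is either of the two new bonds the more developed one at that point? By the bond orders, at the transition state, C1-C6 and N2-C7 are about equally far along.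

Is there a stop on the way to the ring, some open-chain species with only one of the two bonds in place? According to the calculation, the path runs in one stage.

What is left is the product side of the saddle point. There the things to watch are again the two distances and their bond orders, now with the five ring atoms drawing into their final arrangement, and the energy relative to the starting complex. On that side of the path, at 77% of the stretch of the path in which the bonds change the electronic energy at B3LYP-D3(BJ)/def2-SVP in the gas phase is 42.6 kcal/mol below the complex of the two partners, with C1-C6 at 1.61 Å (bond order 1.02), N2-C7 at 1.79 Å (0.85).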